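The step under discussion is `c1(C(=O)C)c2OC(CCc2c(c([CH:4]=[O:9])c1O)O)(C)C.[N:7]1([C:8]2=[CH:5]COCC2)[C@H](C(=O)[OH:10])CCC1>>[C@H:5]1(/[C:8](CCOC1)=[N+:7]1\[C@H](C(=O)[O-:10])CCC1)[C@@H:4](c1c(O)c(C(C)=O)c2OC(C)(C)CCc2c1O)[OH:9]`. The forecaster judged the aldehyde to be the unusual partner. It reasoned that donation from the electron-rich ring would lower the electrophilicity of C4. The forecaster argued that the neighbouring hydroxyl groups would polarise the carbonyl and could stabilise alkoxide character on O9. The forecaster thought that losing conjugation with the ring would cost energy. The enamine was thought to be a moderately good nucleophile. The forecaster reasoned that charge separation would be unfavourable in the gas phase. It concluded that the proton should move substantially at the saddle point, so that a bare alkoxide and iminium pair would be avoided. The forecaster inferred from these points a single value for the free-energy barrier. The forecaster pictured H10 as roughly shared between O9 and O10 and slightly past the midpoint, because the forming alkoxide should be much more basic than the carboxylate. From that picture it guessed one length for H10-O10 and one for O9-H10.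

What happens here is an addition of a proline enamine to an aldehyde. A neural network potential named OrbMol v2 yielded energies and structures. Throughout, counting starts at the complex of the two partners, in gas-phase free energy (Grimme's treatment of low modes, at 298 K and 1 atm).

The drawn structures come next. The substrate has its aldehyde on a benzene ring between two hydroxyl groups, and an acetyl group stands on the same ring. The enamine joins a five-membered proline ring to a six-membered ring with one ring oxygen. In the reactants, C8 carries N7 and is doubly bonded to C5, and H10 sits on O10 of the carboxylic acid. Between the two sides of the drawing, C4-C5 and O9-H10 form and H10-O10 breaks. In the product, C4 bears O9 as a hydroxyl group, N7 carries a formal positive charge and O10 a formal negative charge.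

The calculation gives a barrier that comes to 19.1 kcal/mol; the blind forecast of 16.0 kcal/mol for the barrier lies 3.1 kcal/mol under the calculated value. For the step as drawn there is also a reaction energy of 7.4 kcal/mol between the two end minima. Just one starting conformer and arrangement of the partners was followed.

Now the saddle point itself. The bond orders are Wiberg values, from GFN2-xTB. The three bonds that form or break carry C4-C5 with a bond order of 0.44 at the saddle, O9-H10 with a bond order of 0.17 and H10-O10 with a bond order of 0.67. The neighbouring bonds of the enamine and the carbonyl group carry C8-C5 with a bond order of 1.32, N7-C8 with a bond order of 1.37 and C4-O9 with a bond order of 1.33.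

The geometry adds the distances. The new carbon-carbon bond appears with a C4-C5 distance of 1.99 Å at the transition state and C4-C5 at 1.59 Å at the path's end. The oxygen that receives the proton shows O9-H10 measuring 0.99 Å at the path's product end and O9-H10 at 1.46 Å at the saddle point. The guess of 1.18 Å for O9-H10 is 0.28 Å shorter than the calculated value. On the acid side, the optimised structures have H10-O10 measuring 0.98 Å at the reactant end and H10-O10 at 1.04 Å in the transition structure. The forecast of 1.25 Å for H10-O10 is 0.21 Å longer than the calculated value. The potential was fitted to ωB97M-V in def2-TZVPD. The energy of the saddle point was lowered by three tenths of a kcal/mol, to match DFT on similar steps. The drawing leaves out a hydrogen bond from a hydroxyl hydrogen of the substrate to O9, present at all three points.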